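The step is drawn as `C[CH:1]=[N+:7]=[N-:3].CSC1=CC(=O)[CH:6]=[CH:9]C1=O>>CSC1=CC(=O)[C@@H:6]2[N:3]=[N:7][C@H:1](C)[C@@H:9]2C1=O`. C1 carries a methyl group and one hydrogen and is doubly bonded to N7, which bears a formal positive charge, while the terminal N3 bears a formal negative charge. C6 and C9 are the two carbons of a double bond in a six-membered ring, and each carries one hydrogen and stands next to a ring carbonyl carbon. A methylthio group sits on the other ring double bond, on the far side of the carbonyl next to C9.

Which bonds must change? Two bonds form, C1-C9 and N3-C6. C1-N7 drops to a single bond, and C9-C6 drops to a single bond. The product has a new ring of five atoms, made of C1, N7, N3, C6 and C9, and it shares C6 and C9 with the six-membered ring. Its formal charges are gone.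

The step drawn here, read from left to right, is a 1,3-dipolar cycloaddition of a diazo compound to an alkene.

How high is the saddle point between the two sides, and how does that height depend on the kind of energy quoted? What follows is electronic energy at ωB97M-V/def2-TZVP on geometries from B3LYP-D3(BJ)/def2-SVP in the gas phase, with each barrier counted from the separated molecules, wherever nothing else is named. The climb comes out as a barrier of 5.0 kcal/mol above the separated molecules, in electronic energy at ωB97M-V/def2-TZVP//B3LYP-D3(BJ)/def2-SVP in the gas phase.

What happens once vibrations enter? The calculation now places the saddle point at a barrier of 6.7 kcal/mol above the separated molecules, in electronic energy with zero-point energy at ωB97M-V/def2-TZVP//B3LYP-D3(BJ)/def2-SVP in the gas phase. The next kind of energy brings a barrier of 5.9 kcal/mol above the separated molecules, in enthalpy at ωB97M-V/def2-TZVP//B3LYP-D3(BJ)/def2-SVP in the gas phase.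

And the free energy? The free energy of activation is the difference in Gibbs free energy between the saddle point and the separated reactants, each in its standard state. For this step it appears as a barrier of 20.1 kcal/mol above the separated molecules, in free energy (harmonic, 1 atm) at ωB97M-V/def2-TZVP//B3LYP-D3(BJ)/def2-SVP in the gas phase.

How much hangs on the low modes? Their other treatment gives a barrier of 20.6 kcal/mol above the separated molecules, in free energy (low modes after Grimme, 1 atm) at ωB97M-V/def2-TZVP//B3LYP-D3(BJ)/def2-SVP in the gas phase.

What does the standard state do? The harmonic treatment now gives a barrier of 18.2 kcal/mol above the separated molecules, in free energy (harmonic, 1 M) at ωB97M-V/def2-TZVP//B3LYP-D3(BJ)/def2-SVP in the gas phase. The low-mode treatment gives a barrier of 18.7 kcal/mol above the separated molecules, in free energy (low modes after Grimme, 1 M) at ωB97M-V/def2-TZVP//B3LYP-D3(BJ)/def2-SVP in the gas phase.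

Where does the step lead?

The path has a -27.7 kcal/mol reaction energy between the minima at the two ends of the path, in electronic energy at ωB97M-V/def2-TZVP//B3LYP-D3(BJ)/def2-SVP in the gas phase.

It also has a -17.6 kcal/mol reaction energy between the minima at the two ends of the path, in electronic energy at B3LYP-D3(BJ)/def2-SVP in the gas phase.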